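In `[CH:1]#[N+:4][CH2-:7].Fc1ccccc1[C:2]#[CH:8]>>Fc1ccccc1[C:2]1=[CH:8][CH:1]=[N:4][CH2:7]1`, the alkyne carbon C2 bears a fluorophenyl group, with the fluorine on the ring carbon next to the one attached to C2, while the alkyne carbon C8 bears a single hydrogen. As drawn, from left to right, this step is a 1,3-dipolar cycloaddition of a nitrile ylide to an alkyne. The ylide `[CH:1]#[N+:4][CH2-:7]` is a chain of three heavy atoms. Its end atom C1 carries one hydrogen and a triple bond to N4, N4 carries the positive formal charge, and C7 is a methylene end with the negative formal charge. In the alkyne `Fc1ccccc1[C:2]#[CH:8]`, C8-C2 is the triple bond that meets the ylide. Two bonds form: C1-C8 joins the hydrogen-bearing end of the ylide to the terminal alkyne carbon, and C7-C2 joins the methylene end to the aryl-bearing alkyne carbon. The product `Fc1ccccc1[C:2]1=[CH:8][CH:1]=[N:4][CH2:7]1` contains a new five-membered ring, in which C2 and C8 share a double bond, C1 is double-bonded to N4, and C7 is a methylene group between N4 and C2. On geometries from B3LYP-D3(BJ)/def2-SVP throughout: electronic energies in the gas phase, with barriers from the separated molecules. From B3LYP/def2-SVP to B3LYP-D3(BJ)/def2-SVP this step's barrier goes from 10.5 kcal/mol to 4.7 kcal/mol: by -5.8 kcal/mol. For that change the class's median is -6.3 kcal/mol over 143 steps computed alike; eight of ten lie between -9.1 kcal/mol and -5.2 kcal/mol; this step lies inside that span. The barrier at B3LYP/def2-SVP with the class's median added came within 2.8 kcal/mol of the barrier at B3LYP-D3(BJ)/def2-SVP in eight of ten or more of these steps: allow for as much on a next step of the class. With nothing added this step's barriers at B3LYP/def2-SVP and at B3LYP-D3(BJ)/def2-SVP lie 5.8 kcal/mol apart; the sum with the median, 4.2 kcal/mol, is 0.5 kcal/mol off, within the allowance. This step belongs to the 143 steps counted.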